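Which of these two boron compounds shifts its boron over the lower barrier, the cyanomethyl one or the benzyl one?

Start with the cyanomethyl member as drawn: `N#CC/[CH:7]=[CH:1]/[CH2:8][B:2](Cl)Cl>>N#CC[C@H:7]([CH:1]=[CH2:8])[B:2](Cl)Cl`. B2 carries two chlorines and sits on C8, a methylene end. C8 is joined to C1, and C1 is double-bonded to C7. Across the step, B2-C7 forms and B2-C8 breaks, while C8-C1 rises to a double bond and C1-C7 drops to a single bond. The benzyl member, `Cl[B:2](Cl)[CH2:8]/[CH:1]=[CH:7]/Cc1ccccc1`, has the same boron, the same three carbons and the same bonds to change. The one difference is the group on C7, the carbon that gains the boron: cyanomethyl in one member, benzyl in the other. Each group reaches C7 through a methylene of its own.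

The forecaster reasoned that this methylene would insulate each group from the allyl unit. The forecaster expected the cyano group to pull on C7 through that methylene. It reasoned that this pull would help C7 and the allyl carbons carry the partial negative charge as the boron moved over. The phenyl ring was thought to pull much more weakly. The forecaster concluded that the cyanomethyl member should have the lower barrier, and it guessed a figure for the gap.

Unless the sentence names something else, read every energy as electronic energy at ωB97M-V/def2-TZVP on geometries from B3LYP-D3(BJ)/def2-SVP in the gas phase and every barrier as measured from the reactant at its lowest located minimum. On the order of the two members: the blind forecast that the cyanomethyl member would have the lower barrier does not hold: the barrier in electronic energy above the reactant at its lowest located minimum at ωB97M-V/def2-TZVP//B3LYP-D3(BJ)/def2-SVP in the gas phase for the benzyl member, 21.0 kcal/mol, is lower than that for the cyanomethyl member, 22.5 kcal/mol. The blind forecast of 1.3 kcal/mol for the gap by which the cyanomethyl member would lie below the other, both barriers taken in electronic energy above the reactant at its lowest located minimum at ωB97M-V/def2-TZVP//B3LYP-D3(BJ)/def2-SVP in the gas phase, came out 2.8 kcal/mol too large. Put as one comparison, the barrier in electronic energy above the reactant at its lowest located minimum at ωB97M-V/def2-TZVP//B3LYP-D3(BJ)/def2-SVP in the gas phase of the benzyl member lies 1.5 kcal/mol below that of the cyanomethyl member.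

Now look inside each transition state. The charges are IAO charges and the bond orders are of Wiberg's kind, in the IAO basis, at B3LYP-D3(BJ)/def2-SVP. Take the two bonds at boron, B2-C7 and then B2-C8. B2-C7 is further along than B2-C8 at the transition state of the cyanomethyl member, and at the transition state of the benzyl member, B2-C8 is less advanced than B2-C7. As for the place of the saddle point on the path, the transition state is central in both members. Turning to progress, charges and synchronicity, the two members are about the same in the mean share of their change in bond order that the two forming and breaking bonds have made, the charge on B2, the charge on C8, the charge on C7 and the synchronicity, all at the transition state.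

Where does the step end? In the calculation, the reaction energy in electronic energy between the reactant and the product, each at its lowest located minimum at ωB97M-V/def2-TZVP//B3LYP-D3(BJ)/def2-SVP in the gas phase for the cyanomethyl member, 2.2 kcal/mol, and that for the benzyl member, 1.6 kcal/mol, are about the same.

Read at the level that supplied the geometries, the barrier in electronic energy above the reactant at its lowest located minimum at B3LYP-D3(BJ)/def2-SVP in the gas phase for the cyanomethyl member, 24.7 kcal/mol, is higher than that for the benzyl member, 23.6 kcal/mol.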